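Here are the bonds at stake, in a ketone and a ruthenium hydride complex: `Cc1cc(C)nc(-n2nc(C)c([C:6](C)=[O:3])c2C)n1.[RuH:5]<-1<-2<-3<-4<-56(<-[cH]7[cH]5[cH]1[cH]2[cH]3[cH]47)<-[NH:4](C)CC[O]6>>Cc1cc(C)nc(-n2nc(C)c([C@H:6](C)[OH:3])c2C)n1.[Ru:5]<-1<-2<-3<-4<-56(<-[cH]7[cH]1[cH]5[cH]4[cH]3[cH]27)[N:4](C)CC[O]6`. By the drawing, C6-H5 and O3-H4 form while Ru5-H5 and N4-H4 break. The step is the reduction of a carbonyl group by a ruthenium hydride and the amine bound beside it. What sits on the metal? The ligands of Ru5 at the start include benzene and an amino alkoxide, alongside the hydride H5 and the amine N4 with its proton H4. Energies and coordinates were obtained with OrbMol v2, which is a neural network potential. Now look at the ketone: its acetyl group, with C6 and O3, sits on a pyrazole ring between methyl groups, and a dimethylpyrimidine ring hangs on a nitrogen of that pyrazole.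

The forecaster had the drawing, the kind of step, the method and a note on the starting form, and no number. The forecaster judged the step a concerted outer-sphere transfer through a six-membered ring, with the ketone kept off the metal and a hydrogen bond from H4 to O3 forming first, which gave it a bound encounter pair as the starting minimum. It reasoned that the chelating alkoxide oxygen pushed electron density into the metal and made H5 more hydridic, while benzene, a weak donor, left that hydride only moderately strong. It judged the ketone a poor acceptor, with the electron-rich pyrazole donating into C6 and the flanking methyl groups twisting the acetyl group and crowding the approach, and it allowed the pyrimidine slight activation and the stacked rings some attraction. From this it expected a modest barrier, counted from the hydrogen-bonded minimum. It also expected a mildly uphill step, reasoning that lost conjugation and an unsaturated metal outweighed the new carbon-hydrogen and oxygen-hydrogen bonds and any retained contact between the alcohol and the amido nitrogen. It concluded that the saddle came somewhat late in hydride transfer, with Ru5-H5 stretched from its starting length.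

What did the calculation follow? The two drawn molecules form one complex at the start and at the end. The aromatic ring on C6 faces the ring ligand of Ru5, and the opposite arrangement was not computed. The path runs through to the alcohol, and it is less sure that no ion pair, with the hydride alone moved, lies on the way behind a saddle point of its own.

Now take the transition state. C6-H5 measures 1.23 Å at the saddle point, and at the transition state Ru5-H5 comes to 1.99 Å. O3-H4 comes to 1.41 Å in the transition structure, and N4-H4 is 1.12 Å in the transition state. At the saddle point the hydride lies nearer to carbon than to the metal but still bridges both, and the proton is on the move. At the saddle point the angle Ru5-H5-C6 comes to 145°, and at the transition state the angle N4-H4-O3 comes to 168°. Ru5-N4 is 2.11 Å in the transition structure, and O3-C6 is 1.33 Å at the transition state. How did the forecast do on the hydride? For C6-H5 in the transition structure the guess came to 1.52 Å, 0.29 Å too long, and on Ru5-H5 at the saddle point the forecaster named 1.73 Å, which is 0.26 Å too short. Bond lengths at the start and the end are left out, as too few were checked.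

OrbMol v2 imitates ωB97M-V/def2-TZVPD, and a small network taught at that level on similar steps corrected the electronic energies. Zero-point energy is left out of the electronic energies, while a hydrogen moves in this step. The scale is gas-phase electronic energy, from the first minimum. You face a 19.4 kcal/mol barrier. One arrangement and conformer of the partners was followed, and a lower one is not ruled out. The alcohol complex faces a return barrier of 18.0 kcal/mol. The end lies 1.4 kcal/mol above the start. And the forecast on energy? The forecast of 11.0 kcal/mol for the barrier proved 8.4 kcal/mol too low, and the forecast of 4.0 kcal/mol for the end minus the start proved 2.6 kcal/mol too high.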